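I start from the drawing: `O=C1CC[N+:4](=[CH2:8])[N-:1]1.COB(OC)[C:9]#[CH:2]>>COB(OC)[C:9]1=[CH:2][N:1]2C(=O)CC[N:4]2[CH2:8]1`. The forecaster reasoned that the empty p orbital on boron would pull electron density from C9. It reasoned that C2 would then be the site for a nucleophile to add. The step drawn here, read from left to right, is a 1,3-dipolar cycloaddition of an azomethine imine to an alkyne. Partner A is `[CH2:8]=[N+:4]1CCC(=O)[N-:1]1`, which bears N1, N4 and C8, and partner B is `[CH:2]#[C:9]B(OC)OC`, which bears C2 and C9.

I read the atoms off the drawing. N4 carries the positive charge and a double bond to C8. N1 carries the negative charge and is bonded to N4 and to the carbonyl carbon. C9 bears the boron. C2 is the other end of the triple bond and carries the hydrogen. Two bonds form: C8-C9 and N1-C2. C8-N4 drops to a single bond, and C9-C2 drops to a double bond. Those are the drawn facts. I commit to them and move on.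

Back to the forecaster's line of thought. The forecaster judged N1 to be the nucleophilic end of partner A. It reasoned that the bond to a cationic nitrogen would make C8 the electrophilic end. The forecaster inferred that N1-C2 should lead C8-C9 and should be the shorter of the two at the transition state. It concluded with a length for each bond on that reasoning.

The barrier came next. The forecaster argued that the dipole should be reactive and that the boryl acceptor should activate the alkyne. It expected a price as well, since the alkyne would have to bend and N1 would have to pyramidalize. It also mistakenly expected the exocyclic carbon C8 to have to planarize, though C8 starts out planar and has to pyramidalize. From that balance the forecaster concluded on one figure for the barrier.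

The last thought concerned the look of the saddle point. The forecaster reasoned that two new sigma bonds from a pi bond and a dipole should release a great deal of energy. It concluded that the transition state should be early and should resemble the reactants, with both forming bonds long.

Now I leave the forecast and open the calculation. Three questions wait: where the atoms stand, how far the bonds have come, and what the climb costs. I take the forming bonds one at a time.

The optimised saddle point has N1-C2 at 2.06 Å at the transition state. The forecast of 2.15 Å for N1-C2 turned out 0.09 Å too long, which counts as a hit.

Now the other bond. In the same structure I find C8-C9 at 2.27 Å. The forecast of 2.40 Å for C8-C9 turned out 0.13 Å too long, which counts as a hit.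

For scale, I look at the product end of the path, where the bonds stand at C8-C9 at 1.53 Å at the product end of the path and N1-C2 at 1.38 Å.

How far have the bonds come? The bond orders are of Wiberg's kind, in the IAO basis and the charges are IAO charges, at B3LYP-D3(BJ)/def2-SVP. The new bonds carry a bond order of 0.37 for N1-C2 at the transition state and a bond order of 0.31 for C8-C9. The old bonds keep a bond order of 1.42 for C8-N4 and a bond order of 2.43 for C9-C2. N1-C2 has covered 32% of the way to its product bond order, and C8-C9 has covered 30% of the way to its product bond order. On average the two forming bonds stand at 31% of their change in bond order. The blind forecast that the transition state would be early holds: the saddle point is early.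

Does the path pause anywhere? Along the path the bonds change in one stage.

Next, charge. Partner A has given up 0.08 e of charge at the transition state, and partner B has taken up 0.08 e of charge at the transition state. For single atoms I set the two ends of the comparison side by side. N1 has -0.34 e on N1 at the reactant end of the path and -0.27 e on N1 at the transition state. C9 has -0.19 e on C9 at the reactant end of the path and -0.22 e on C9 at the transition state.

That leaves the energies. Unless something else is named, barriers are counted from the separated molecules and given in electronic energy, in the gas phase, at ωB97M-V/def2-TZVP//B3LYP-D3(BJ)/def2-SVP. The orbitals of the two partners come in two pairings: a gap of 5.8 eV from the HOMO of partner A to the LUMO of partner B at B3LYP-D3(BJ)/def2-SVP stands beside a gap of 6.0 eV from the HOMO of partner B to the LUMO of partner A at B3LYP-D3(BJ)/def2-SVP.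

The price of shape comes now. The electronic distortion energy of partner A at B3LYP-D3(BJ)/def2-SVP in the gas phase, 12.6 kcal/mol, is larger than that of partner B, 7.9 kcal/mol. Against that cost stands an electronic interaction energy of -17.6 kcal/mol between the two distorted partners at the transition state at B3LYP-D3(BJ)/def2-SVP in the gas phase.

I look at the whole step once. The calculation places a reaction energy that comes to -56.3 kcal/mol between the separate, relaxed molecules of the two sides, in electronic energy at ωB97M-V/def2-TZVP//B3LYP-D3(BJ)/def2-SVP in the gas phase.

Then the climb itself. The first figure is a 2.8 kcal/mol barrier above the separated molecules, in electronic energy at B3LYP-D3(BJ)/def2-SVP in the gas phase. The second figure comes to a 6.5 kcal/mol barrier above the separated molecules, in electronic energy at ωB97M-V/def2-TZVP//B3LYP-D3(BJ)/def2-SVP in the gas phase. The blind forecast of 12.0 kcal/mol for the barrier in electronic energy above the separated molecules at ωB97M-V/def2-TZVP//B3LYP-D3(BJ)/def2-SVP in the gas phase turned out 5.5 kcal/mol too high.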